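The isopropyl member: `CC(C)[N+:2]([B-:7](F)(F)[CH2:6][CH:3]=[CH2:5])=[CH2:8]>>CC(C)[N:2]([B:7](F)F)[CH2:8][CH2:5][CH:3]=[CH2:6]`. The dimethoxymethyl member: `COC(OC)[N+:2]([B-:7](F)(F)[CH2:6][CH:3]=[CH2:5])=[CH2:8]>>COC(OC)[N:2]([B:7](F)F)[CH2:8][CH2:5][CH:3]=[CH2:6]`. The pair shown is made of two reactions of a single class: each time, from left to right as drawn, a transfer of the allyl group from boron to the imine carbon within the adduct of an allylborane with an imine, over a ring of six, giving an aminoborane.

Both reactions change bonds among the same six labelled atoms. On the left-hand side of each, N2 has a double bond to the methylene carbon C8 and a single bond to B7, and it bears the formal plus charge. B7 bears the formal minus charge, two fluorines and the allyl group, which is attached through C6 and has its double bond between C3 and C5. On the right-hand side both formal charges are gone, and the boron has three bonds: two to fluorine and one to N2. The new bond is C5-C8, and the bond that is lost is C6-B7. C3-C6 rises to a double bond, while C5-C3 and N2-C8 drop to single bonds. N2 now carries a four-carbon chain, running C8, C5, C3, C6, with the double bond at its end. The changed group is the one on N2: a carbon with two methyl groups in the isopropyl member, a carbon with one hydrogen and two methoxy groups in the dimethoxymethyl member. On both sides it sits directly on N2, an atom whose bond to C8 changes, and one bond away from C8 and B7.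

Which member has the lower, that is the more negative, reaction energy is said only for differences above 1.0 kcal/mol; right-hand side less left-hand side, taken between the reactant and the product, each at its lowest located minimum: that is either member's reaction energy; the four numbers rest on the structures optimised at B3LYP-D3(BJ)/def2-SVP; the reaction energies compared are electronic ones, for the gas phase. At M06-2X/def2-TZVP the isopropyl member shows a reaction energy of -25.3 kcal/mol, the dimethoxymethyl member one of -28.1 kcal/mol; the two differ by 2.8 kcal/mol, with the dimethoxymethyl member the lower. Taken at ωB97M-V/def2-TZVP, the reaction energy is -25.1 kcal/mol in the isopropyl member's case and -27.5 kcal/mol in the dimethoxymethyl member's; the difference comes to 2.4 kcal/mol, and the lower value belongs to the dimethoxymethyl member. The difference, the dimethoxymethyl member's reaction energy less the isopropyl member's, is what a formal exchange would cost or give: the dimethoxymethyl member's reaction forwards together with the isopropyl member's backwards. Between M06-2X/def2-TZVP and ωB97M-V/def2-TZVP the shifts in reaction energy are +0.2 kcal/mol for the isopropyl member, +0.6 kcal/mol for the dimethoxymethyl member; the difference was -2.8 kcal/mol and becomes -2.4 kcal/mol: a change of 0.4 kcal/mol. Within the class (182 counted pairs from 134 reactions), the median sizes are 0.3 kcal/mol for the shift of a reaction energy and 0.2 kcal/mol for the change of a difference; in eight pairs out of ten the change stays at 0.3 kcal/mol or less; of 128 pairs with a lower member at M06-2X/def2-TZVP, that member is still the lower at ωB97M-V/def2-TZVP in 113, the other one in none, and the call is too close in 15; the pairs counted for the class include this pair. For a pair of the class that was not counted, the difference at M06-2X/def2-TZVP is kept as the estimate at ωB97M-V/def2-TZVP, with 0.3 kcal/mol either way covering eight cases out of ten; the ranking is kept in 113 of 128 ranked pairs; a difference changes by 0.2 kcal/mol in the median, a reaction energy on its own shifts by 0.3 kcal/mol: more, though not twice as much; the 0.3 kcal/mol reflects how the differences scatter, not how accurate either level is. The rule, applied to this pair, misses by 0.4 kcal/mol, outside the 0.3 kcal/mol allowed; the ranking is the same both times: the dimethoxymethyl member lies lower at M06-2X/def2-TZVP and at ωB97M-V/def2-TZVP.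

How often such an estimate holds was counted on some computed cases of the class; for further cases it may hold less often.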